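The bond to be made in `C/[N:7]=[C:3](\c1ccccn1)[O:5][c:2]1ccccc1>>C[N:7]([C:3](c1ccccn1)=[O:5])[c:2]1ccccc1` is C2-N7 and the bond to be broken is C2-O5. Both bonds belong to one atom, C2, the ring carbon of the phenyl group, so the phenyl group leaves O5 and arrives at N7. The reactant is drawn as an aryl imidate: C3 carries a six-membered ring that holds one nitrogen atom, through the ring carbon next to that ring nitrogen, and is bonded to O5 by a single bond and to N7 by a double bond. O5 carries the phenyl group and N7 carries a methyl group. The product is drawn as a tertiary amide: C3 still carries the nitrogen-containing ring, O5 has C3 as its one neighbour, and N7 has three neighbours, namely the methyl group, the phenyl group and C3. Two further bonds change order. O5 has one neighbour in the product, and O5-C3 rises to a double bond. N7 has three neighbours in the product, and C3-N7 drops to a single bond. The double bond at C3 thus passes from nitrogen to oxygen. C3 keeps its three neighbours on both sides of the arrow, so the chain of O5, C3 and N7 stays intact and forms the bridge across which the phenyl group travels. The step is an isomerisation: one molecule goes in, one comes out, and both sides hold the same atoms. No bond to hydrogen changes, the methyl group stays on N7, and the nitrogen-containing ring and the phenyl ring, each six-membered as drawn, remain whole. How high is the barrier to this migration?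

Energies are electronic, at B3LYP-D3(BJ)/def2-SVP; the barrier is counted from the minimum at the reactant end of the path; each number in a solvent rests on single points at the gas-phase geometries and is set against the gas phase; 0.5 kcal/mol or less counts as about the same. The calculation gives the migration a barrier of 39.1 kcal/mol in the gas phase. In the conductor-like model acetonitrile lowers the barrier by 1.4 kcal/mol and toluene lowers it by 0.8 kcal/mol. In SMD acetonitrile lowers the barrier by 1.9 kcal/mol and toluene lowers it by 1.3 kcal/mol. For each solvent the two continuum models, the conductor-like one and SMD, give barriers within 0.5 kcal/mol of each other. Charges are IAO charges. The labelled atoms are C2, the phenyl ring carbon, O5, the oxygen atom, C3, the carbon atom that bears the nitrogen-containing ring, and N7, the nitrogen atom that bears the methyl group; at them C2-N7 forms, C2-O5 breaks, O5-C3 rises to a double bond and C3-N7 drops to a single bond. The labelled atoms bear about as much charge, whatever its sign, at the transition state as at the reactant end of the path. In every 100 steps computed alike whose labelled atoms bear about as much charge, signs aside, at the transition state, acetonitrile in the conductor-like model lowers the barrier in 46, raises it in 18 and leaves it about the same in 36: this step belongs to the 46 with the lower barrier; in SMD acetonitrile lowers this step's barrier.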